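The ring of `C[c:9]1nc[cH:3][n:6][n:8]1` holds six atoms, three of them nitrogen. C9 carries a methyl group and has N8 and a further ring nitrogen as neighbours. C3 carries a hydrogen and has N6 as a neighbour, and N6 is bonded to N8. The alkyne `Fc1ccccc1C[C:1]#[CH:4]` has a hydrogen on C4, while C1 carries a methylene group joined to a benzene ring with a fluorine beside the point of attachment.

Drawn as a whole, the step is `C[c:9]1nc[cH:3][n:6][n:8]1.Fc1ccccc1C[C:1]#[CH:4]>>C[c:9]1nc[cH:3][c:1](Cc2ccccc2F)[cH:4]1.[N:6]#[N:8]`. The new bonds are C9-C4 and C3-C1, and the bonds lost are C9-N8 and N6-C3. N6 and N8 leave as `N#N`. The remaining atoms make up the ring of `C[c:9]1[cH:4][c:1](Cc2ccccc2F)[cH:3]cn1`, in which the methyl group stands on C9 and the methylene group on C1.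

As drawn, from left to right, this step is a Diels-Alder reaction of a triazine or pyridazine with an alkyne in which dinitrogen leaves in the same kinetic step.

From the saddle point the path followed at this level leads down to the aromatic ring and dinitrogen; at the bicyclic adduct's geometry, far below the saddle point, it crosses a nearly flat shelf, falling only a little, without stopping at a minimum: on this path cycloaddition and loss of dinitrogen are one step.

How high is the saddle point of this one step? Energies are given in electronic energy at ωB97M-V/def2-TZVP//B3LYP-D3(BJ)/def2-SVP in the gas phase and a barrier is counted from the complex of the two partners, unless something else is named. On that footing the step faces a 29.8 kcal/mol barrier above the complex of the two partners, in electronic energy at ωB97M-V/def2-TZVP//B3LYP-D3(BJ)/def2-SVP in the gas phase.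

Does this number stay the same when the kind of energy changes? Vibrational zero-point terms bring a 30.3 kcal/mol barrier above the complex of the two partners, in electronic energy with zero-point energy at ωB97M-V/def2-TZVP//B3LYP-D3(BJ)/def2-SVP in the gas phase. Next in line comes a 29.0 kcal/mol barrier above the complex of the two partners, in enthalpy at ωB97M-V/def2-TZVP//B3LYP-D3(BJ)/def2-SVP in the gas phase. The harmonic treatment then gives a 33.1 kcal/mol barrier above the complex of the two partners, in free energy (harmonic, 1 atm) at ωB97M-V/def2-TZVP//B3LYP-D3(BJ)/def2-SVP in the gas phase. A separate treatment of the low modes gives a 32.1 kcal/mol barrier above the complex of the two partners, in free energy (low modes after Grimme, 1 atm) at ωB97M-V/def2-TZVP//B3LYP-D3(BJ)/def2-SVP in the gas phase.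

What does the choice of standard state do to these free energies? The standard state of a free energy for dissolved species is the reference concentration at which each species is taken to stand. With this reference in place, the harmonic treatment comes to a 33.1 kcal/mol barrier above the complex of the two partners, in free energy (harmonic, 1 M) at ωB97M-V/def2-TZVP//B3LYP-D3(BJ)/def2-SVP in the gas phase. The treatment of the low modes comes to a 32.1 kcal/mol barrier above the complex of the two partners, in free energy (low modes after Grimme, 1 M) at ωB97M-V/def2-TZVP//B3LYP-D3(BJ)/def2-SVP in the gas phase.

What do other levels of theory give on the very same geometries? With the saddle point and the minima on both sides kept as optimised at B3LYP-D3(BJ)/def2-SVP, the barrier in electronic energy above the complex of the two partners in the gas phase comes to 28.4 kcal/mol at B3LYP-D3(BJ)/def2-SVP, 29.4 kcal/mol at M06-2X/6-311+G(d,p), 24.6 kcal/mol at PBE0-D3(BJ)/def2-SVP, 32.7 kcal/mol at ωB97X-D/def2-TZVP and 29.8 kcal/mol at ωB97M-V/def2-TZVP. Two of these stand apart from the level of the geometries. For the first of them, from B3LYP-D3(BJ)/def2-SVP to PBE0-D3(BJ)/def2-SVP//B3LYP-D3(BJ)/def2-SVP the barrier, counted from the complex of the two partners, falls by 3.8 kcal/mol; both barriers are in electronic energy in the gas phase. For the second, from B3LYP-D3(BJ)/def2-SVP to ωB97X-D/def2-TZVP//B3LYP-D3(BJ)/def2-SVP the barrier, counted from the complex of the two partners, rises by 4.3 kcal/mol; both barriers are in electronic energy in the gas phase.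

Where does the step lead?

The step has a -94.3 kcal/mol reaction energy between the minima at the two ends of the path, in electronic energy at ωB97M-V/def2-TZVP//B3LYP-D3(BJ)/def2-SVP in the gas phase. The geometry's own level gives a -91.2 kcal/mol reaction energy between the minima at the two ends of the path, in electronic energy at B3LYP-D3(BJ)/def2-SVP in the gas phase.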